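Look at what is drawn: `O=[C:5]=[CH:2]Cl.CC[C:3](C)=[C:4]=O>>CC[C@@:3]1(C)[C:5](=O)[C@H:2](Cl)[C:4]1=O`. What sits on the reacting atoms? In the first molecule, C2 carries a chlorine and a hydrogen, and its neighbour C5 is bonded to C2 and to an oxygen. In the second molecule, C3 carries a methyl group and an ethyl group, and its neighbour C4 is bonded to C3 and to an oxygen. Which bonds have to change? Two bonds form, C2-C4 and C5-C3. Then C2-C5 drops to a single bond, and so does C3-C4. The product on the right is a four-membered carbon ring with two carbonyl groups, and the chlorine and the two alkyl groups stay on it.

As drawn, from left to right, this step is a [2+2] cycloaddition of two ketenes to a cyclobutane-1,3-dione.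

The saddle point and the minima on both sides were optimised at B3LYP-D3(BJ)/def2-SVP, and every other level you meet here is a single point on those geometries. So what is open? How high is the barrier at the geometry's own level? What does each other level give for this same saddle point? And how far does each of those numbers stand from the first?

One convention before any number: energies are given in electronic energy at B3LYP-D3(BJ)/def2-SVP in the gas phase, unless something else is named, and a barrier is counted from the separated molecules.

Your starting point is a barrier in electronic energy above the separated molecules at B3LYP-D3(BJ)/def2-SVP in the gas phase that comes to 17.9 kcal/mol. Now keep the geometries untouched and change the level. The next calculation gives a barrier in electronic energy above the separated molecules at B3LYP/def2-SVP//B3LYP-D3(BJ)/def2-SVP in the gas phase that comes to 24.6 kcal/mol. Then you have a barrier in electronic energy above the separated molecules at B3LYP-D3(BJ)/def2-TZVP//B3LYP-D3(BJ)/def2-SVP in the gas phase that comes to 21.0 kcal/mol. Turn to another functional and basis set, and you find a barrier in electronic energy above the separated molecules at M06-2X/6-31G(d)//B3LYP-D3(BJ)/def2-SVP in the gas phase that comes to 21.5 kcal/mol. The last single point yields a barrier in electronic energy above the separated molecules at PBE0-D3(BJ)/def2-TZVP//B3LYP-D3(BJ)/def2-SVP in the gas phase that comes to 18.6 kcal/mol.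

What about the two ends of the step? The geometry's own level gives a reaction energy in electronic energy between the separate, relaxed molecules of the two sides at B3LYP-D3(BJ)/def2-SVP in the gas phase that comes to -34.7 kcal/mol. Beside it stands a reaction energy in electronic energy between the separate, relaxed molecules of the two sides at B3LYP/def2-SVP//B3LYP-D3(BJ)/def2-SVP in the gas phase that comes to -27.6 kcal/mol. The next entry is a reaction energy in electronic energy between the separate, relaxed molecules of the two sides at B3LYP-D3(BJ)/def2-TZVP//B3LYP-D3(BJ)/def2-SVP in the gas phase that comes to -28.4 kcal/mol. Then comes a reaction energy in electronic energy between the separate, relaxed molecules of the two sides at M06-2X/6-31G(d)//B3LYP-D3(BJ)/def2-SVP in the gas phase that comes to -38.5 kcal/mol. Finally, you have a reaction energy in electronic energy between the separate, relaxed molecules of the two sides at PBE0-D3(BJ)/def2-TZVP//B3LYP-D3(BJ)/def2-SVP in the gas phase that comes to -36.7 kcal/mol.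

How far, then, does each barrier stand from the geometry's own level? Take the levels in the same order. In electronic energy in the gas phase, the change from B3LYP-D3(BJ)/def2-SVP to B3LYP/def2-SVP//B3LYP-D3(BJ)/def2-SVP raises the barrier, counted from the separated molecules, by 6.7 kcal/mol. Next, in electronic energy in the gas phase, the change from B3LYP-D3(BJ)/def2-SVP to B3LYP-D3(BJ)/def2-TZVP//B3LYP-D3(BJ)/def2-SVP raises the barrier, counted from the separated molecules, by 3.2 kcal/mol. For the third level, in electronic energy in the gas phase, the change from B3LYP-D3(BJ)/def2-SVP to M06-2X/6-31G(d)//B3LYP-D3(BJ)/def2-SVP raises the barrier, counted from the separated molecules, by 3.7 kcal/mol. And for the last, in electronic energy in the gas phase, the change from B3LYP-D3(BJ)/def2-SVP to PBE0-D3(BJ)/def2-TZVP//B3LYP-D3(BJ)/def2-SVP moves the barrier, counted from the separated molecules, by 0.8 kcal/mol, which counts as about the same.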